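Let us put on the board what the forecaster could see: the two drawn structures, the list of bonds that change, and the question asked. No number of the calculation was on view. The reactant is `C[C:7](C)=[C:6](N)N=[C:4](N)[NH2:2]`, an open chain, and the product is `C[C:7](C)([C@:6]1(N)N=[C:4]1N)[NH2:2]`, which holds a ring of three atoms. Reading the drawings ourselves: C7 carries two methyl groups and is doubly bonded to C6. C6 bears an amino group and is joined through a nitrogen to C4. C4 carries two amino groups, one of them N2. Between reactant and product C6-C4 forms, C7-N2 forms and C4-N2 breaks, so the amino group N2 changes its carbon while the small ring closes. The reacting atoms C4, C6, C7 and N2 make a ring of four at the saddle point.

Now the forecaster's reasoning. The forecaster judged that the product, with its small unsaturated ring, should lie well above the conjugated reactant. It reasoned that the amino group on C4 stabilises the reactant by donation into the imine, and that this would be lost on ring closure, but that loss holds only for N2: the other amino group stays on C4 and still donates into the imine. The forecaster thought the cost of the ring would appear only once the ring is almost closed. It expected a late transition state for these reasons. It pictured C4-N2 as largely broken there, and it expected C6-C4 to be a long, partly made bond. The forecaster argued that breaking a carbon-nitrogen bond while building such a ring, with no charge or catalyst to help, should cost a very large amount of energy.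

We turn to the geometry of the saddle point, where the calculation gives C6-C4 at 1.50 Å and C7-N2 at 2.07 Å and C4-N2 at 1.56 Å at the transition state. A word on our terms: by bond order is meant the Wiberg bond order in the IAO basis, by charge the IAO charge, at B3LYP-D3(BJ)/def2-SVP on the data set's geometries. For the ring-closing bond the calculation gives a C6-C4 bond order of 0.78 at the transition state, and for the bond to the departing nitrogen a C4-N2 bond order of 0.80. For the new carbon-nitrogen contact we find a C7-N2 bond order of 0.42, and for the former double bond a C6-C7 bond order of 1.04. On how far each has come: C6-C4 has made 82% of its change in bond order, C7-N2 has made 41% of its change in bond order, and C4-N2 has made 30% of its change in bond order. On the average: the three forming and breaking bonds have made 51% of their change in bond order on average. The calculation also gives a synchronicity of 0.70 at the transition state.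

Next we need energies, and a convention for them: unless something else is named, an energy here is an electronic energy at B3LYP-D3/TZVP in the gas phase, and a barrier is counted from the reactant as the data set optimised it on its own. The energies are the RGD1 data set's own, at B3LYP-D3/TZVP; the set assigned the saddle point to this reaction with a trained classifier and reports no path followed from it at a DFT level; bond orders and charges are ours, at B3LYP-D3(BJ)/def2-SVP on the data set's geometries. For the climb the calculation gives a 96.8 kcal/mol barrier in electronic energy at B3LYP-D3/TZVP in the gas phase (above the reactant as the data set optimised it on its own). Between the two sides it gives a 32.3 kcal/mol reaction energy in electronic energy at B3LYP-D3/TZVP in the gas phase (between the molecules of the two sides, each as the data set optimised it on its own). For the way back it gives a 64.5 kcal/mol reverse barrier in electronic energy at B3LYP-D3/TZVP in the gas phase (above the product as the data set optimised it on its own).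

Now item by item. On the ring-closing bond: the blind forecast of 1.95 Å for C6-C4 at the transition state is 0.45 Å longer than the calculated value. On the breaking bond: the forecast of 2.05 Å for C4-N2 is 0.49 Å longer than the calculated value. On the position of the saddle point: the blind forecast that the transition state would be late does not hold: the transition state is central. On the height: the blind forecast of 68.0 kcal/mol for the barrier in electronic energy at B3LYP-D3/TZVP in the gas phase (above the reactant as the data set optimised it on its own) lies 28.8 kcal/mol under the calculated value.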